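Which bonds get made and broken in `C[C:4]([O:5][C@@H:9](c1cccc([N+](=O)[O-])c1)[CH:1]=[CH2:3])=[CH2:7]>>C[C:4](=[O:5])[CH2:7][CH2:3]/[CH:1]=[CH:9]/c1cccc([N+](=O)[O-])c1`? C7-C3 forms and O5-C9 breaks. The step drawn here, read from left to right, is a Claisen-type [3,3]-sigmatropic rearrangement of an allyl vinyl or allyl aryl ether, sulfide or amine.

Reading the reactant: it is an ether, with O5 linking C4 and C9. C4 is an alkene carbon carrying a methyl group and a double bond to C7, and C7 is a methylene end. C9 is a stereocentre carrying a hydrogen, a meta-nitrophenyl ring and C1. C1 carries a hydrogen and a double bond to C3, the other methylene end. The new bond joins those two methylene ends, C7 and C3, which are separated by four atoms along the chain through O5 in the reactant. Note to self: count C4, O5, C9 and C1 as that chain.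

On the oxygen side, C4-O5 rises to a double bond and C7-C4 drops to a single bond. That gives a ketone, with the carbonyl at C4 between the methyl group and C7. On the other side, C1-C3 drops to a single bond and C9-C1 rises to a double bond, drawn trans in the product. C9 is now an alkene carbon bearing the aryl ring and a hydrogen, and it is no stereocentre there. The product is an open chain in which C7 and C3 are two adjacent methylene groups linking the ketone to the alkene. At the saddle point the reacting atoms form a ring of six atoms, a chair.

Every structure stays as optimised in the gas phase; a solvent model changes the energy alone; barriers are heights above the reactant at its lowest located minimum; the barriers told here are electronic energies, all at B3LYP-D3(BJ)/def2-SVP. For this step a barrier of 24.0 kcal/mol in the gas phase stands beside one of 23.1 kcal/mol in a conductor-like polarizable continuum model of toluene: a change of -0.9 kcal/mol. Looking at all 2,229 counted steps of this class, the barrier shifts by a median of -0.6 kcal/mol, in eight of ten steps by -1.1 kcal/mol to -0.1 kcal/mol; this step is one of the counted; it lies within that span. With a further step of the class in view, the class's rule gives that step's barrier in the conductor-like model of toluene as the one in the gas phase less 0.6 kcal/mol, the margin being 0.5 kcal/mol, the farthest that the span runs from its median; the margin is as wide as the shift scatters in the class and says nothing of a model's accuracy; more than half of the median shift is margin here (0.5 kcal/mol of 0.6 kcal/mol): the direction carries to a further step, the size much less so. Carried out on this step, the rule gives 24.0 kcal/mol less 0.6 kcal/mol, that is 23.4 kcal/mol; computed in the conductor-like model of toluene, the barrier is 23.1 kcal/mol; the two lie 0.3 kcal/mol apart, inside the margin; with nothing taken off the gap would be 0.9 kcal/mol.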